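Let us stand at the board and begin with what the forecaster could see: the structures, the bonds that change, the level and the medium. It could see no number of the calculation. Here is the reaction as drawn: `C[C:6](O)=[O:2].C=[C:9](C)[CH2:1][OH:7]>>[O:7]=[CH2:1].C=[C:9](C)[C:6](C)(O)[OH:2]`. Partner A is `C=[C:9](C)[CH2:1][OH:7]`, which bears C1, H7, O7 and C9, and partner B is `C[C:6](=[O:2])O`, which bears O2 and C6.

We read it forward from the labels. C9-C6 forms and C1-C9 breaks. O7-H7 breaks and H7-O2 forms. C1-O7 rises to a double bond, C6-O2 drops to a single bond, and the reacting atoms make a ring of six atoms at the transition state. C1 and O7 leave as formaldehyde, and C6 ends up carrying two hydroxyl groups.

The forecaster reasoned that the carbonyl of the acid would be a poor acceptor. It reasoned that adding across that carbonyl would destroy the delocalization between hydroxyl and carbonyl. The forecaster judged that the diol would be far less stable than the acid. The forecaster thought the release of formaldehyde too weak a driving force to repay that. The step should therefore run clearly uphill, and the transition state should then resemble the products. The forecaster pictured C1-C9 much stretched at that point, and it pictured the hydrogen well on its way from O7 toward O2. It pictured C9-C6 substantially formed. The forecaster argued that a cyclic hydrogen transfer would be costly in itself, and that the unfavourable reaction energy would add to that cost. The forecaster concluded that the transition state would be late. It guessed a barrier and a length for each of the two breaking bonds.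

Take the carbon-carbon bond that breaks. The path has a C1-C9 distance of 1.51 Å at the reactant end of the path and then a C1-C9 distance of 1.92 Å at the transition state. The forecast of 2.15 Å for C1-C9 is 0.23 Å longer than the calculated value.

Over at the hydrogen, we read an O7-H7 distance of 0.98 Å at the reactant end of the path and then an O7-H7 distance of 1.32 Å at the transition state. The forecast of 1.25 Å for O7-H7 is 0.07 Å shorter than the calculated value and counts as a hit.

The carbon-carbon bond that forms stands at a C9-C6 distance of 1.96 Å, against a C9-C6 distance of 1.54 Å at the product end of the path. At O2 the calculation has an H7-O2 distance of 1.09 Å at the transition state, against an H7-O2 distance of 0.97 Å at the product end of the path.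

Next comes the energy of the step. The level is ωB97M-V/def2-TZVP//B3LYP-D3(BJ)/def2-SVP in the gas phase and the energies are given in electronic energy, unless something else is named; a barrier is counted from the separated molecules. For the two ends of the step we have a reaction energy in electronic energy between the separate, relaxed molecules of the two sides at ωB97M-V/def2-TZVP//B3LYP-D3(BJ)/def2-SVP in the gas phase that comes to 22.0 kcal/mol.

At the saddle point, the 89.6 kcal/mol of electronic energy to distort partner A, the 34.0 kcal/mol of electronic energy to distort partner B and the electronic interaction energy of -63.8 kcal/mol between them add up to the barrier of 59.8 kcal/mol in electronic energy above the separated molecules at B3LYP-D3(BJ)/def2-SVP in the gas phase.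

The climb itself comes out as a barrier of 70.7 kcal/mol in electronic energy above the separated molecules at ωB97M-V/def2-TZVP//B3LYP-D3(BJ)/def2-SVP in the gas phase. The blind forecast of 47.0 kcal/mol for the barrier in electronic energy above the separated molecules at ωB97M-V/def2-TZVP//B3LYP-D3(BJ)/def2-SVP in the gas phase lies 23.7 kcal/mol under the calculated value.

That leaves the look of the transition state, and we turn to the electrons. Bond orders are Wiberg bond orders in the IAO basis and charges are IAO charges, at B3LYP-D3(BJ)/def2-SVP. Between the two molecules, partner A has given up 0.09 e of charge at the transition state, and partner B has taken up 0.09 e of charge at the transition state.

For the two bonds that break, the bond order of O7-H7 at the transition state, 0.31, is smaller than that of C1-C9, 0.53. For the two bonds that form, the bond order of C9-C6 at the transition state, 0.51, and that of H7-O2, 0.55, are about the same. The two bonds that change their order show a C1-O7 bond order of 1.39 at the transition state and a C6-O2 bond order of 1.23.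

Measured along each bond's own change, C1-C9 has made 47% of its change in bond order, and O7-H7 has made 66% of its change in bond order. On the forming side, C9-C6 has made 53% of its change in bond order, and H7-O2 has made 65% of its change in bond order. On average the four forming and breaking bonds stand at 58% of their change in bond order. The blind forecast that the transition state would be late does not hold: this is a central transition state.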